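`[CH:7]#[N+:8][O-:9].COC(=O)[C:5](F)=[CH2:6]`

Which bonds change between which atoms when these two molecules react, and what barrier does the calculation give for that step?

The fluorine and the methyl ester group both sit on C5, a reacting carbon of the alkene, while its partner C6 is a plain methylene end, and the other molecule carries one hydrogen on its reacting carbon, C7; the reaction as drawn is `[CH:7]#[N+:8][O-:9].COC(=O)[C:5](F)=[CH2:6]>>COC(=O)[C@:5]1(F)[CH:7]=[N:8][O:9][CH2:6]1`. The step drawn here, read from left to right, is a 1,3-dipolar cycloaddition of a nitrile oxide to an alkene.

The nitrile oxide `[CH:7]#[N+:8][O-:9]` is a chain of three heavy atoms: C7 carries its hydrogen and is triple-bonded to N8, and N8 is bonded to O9. N8 bears a formal positive charge and O9 a formal negative one. The alkene `[CH2:6]=[C:5](F)C(=O)OC` has its double bond between C5 and C6. C5 holds no hydrogen: its two other substituents are the fluorine and the carbonyl carbon of the ester group, whose second oxygen carries the methyl group. C6 holds two hydrogens and nothing else. Neither molecule contains a ring.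

Two bonds form in this step. C7-C5 forms between the carbon end of the nitrile oxide and the substituted alkene carbon. O9-C6 forms between the oxygen end and the methylene end. C7-N8 drops to a double bond, and C5-C6 drops to a single bond. None of the drawn bonds breaks.

The product `COC(=O)[C@:5]1(F)[CH:7]=[N:8][O:9][CH2:6]1` contains a new five-membered ring of C5, C7, N8, O9 and C6, and the formal charges are gone. In it, C5 bears the fluorine and the ester group as a stereocentre drawn in one configuration, C7 keeps its hydrogen, and C6 remains a methylene group.

On geometries from B3LYP-D3(BJ)/def2-SVP throughout: electronic energies in the gas phase, with barriers from the separated molecules. This step's barrier is 17.9 kcal/mol at B3LYP/def2-SVP and 12.6 kcal/mol at B3LYP-D3(BJ)/def2-SVP: it moves by -5.3 kcal/mol. Eight of ten of the 1,453 steps of its class computed alike show a move between -9.1 kcal/mol and -6.3 kcal/mol, with a median of -7.7 kcal/mol: this step lies over the upper end of that span. A next step of this class computed alike: its barrier at B3LYP/def2-SVP plus the class's median, give or take 1.4 kcal/mol, is what to expect at B3LYP-D3(BJ)/def2-SVP: it held in eight of ten or more of these steps. Held against this step: the sum, 10.2 kcal/mol, lies 2.4 kcal/mol from the barrier at B3LYP-D3(BJ)/def2-SVP, 12.6 kcal/mol: outside the allowance.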